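The fluoro member: `C=C[C:9]#[N+:4][O-:1].O=C1C=CC(=O)[CH:3]=[C:5]1F>>C=C[C:9]1=[N:4][O:1][C@@H:3]2C(=O)C=CC(=O)[C@:5]12F`. The chloro member: `C=C[C:9]#[N+:4][O-:1].O=C1C=CC(=O)[CH:3]=[C:5]1Cl>>C=C[C:9]1=[N:4][O:1][C@H:3]2C(=O)C=CC(=O)[C@@:5]12Cl`. As drawn, from left to right, either reaction is a 1,3-dipolar cycloaddition of a nitrile oxide to an alkene.

The fluoro member and the chloro member differ in one group, the halogen on C5: a fluorine atom in the fluoro member, a chlorine atom in the chloro member. That halogen sits directly on a reacting atom, and it stays there in the product. The nitrile oxide is the same vinyl compound in both members: C9 carries the vinyl group and is triply bonded to N4, and N4 is bonded to O1, with the positive formal charge on N4 and the negative one on O1. The partner is a para-benzoquinone bearing the halogen: a six-membered ring with two carbonyl groups, in which C3, which carries a hydrogen, and C5 are joined by a double bond. Two bonds form, C9-C5 and O1-C3, and no bond breaks. C5-C3 drops to a single bond, and C9-N4 becomes a double bond. The products are bicyclic: a new five-membered ring of C9, N4, O1, C3 and C5 shares C5-C3 with the six-membered ring, which keeps both carbonyl groups and its other carbon-carbon double bond. The vinyl group remains on C9.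

Each structure is the one optimised in the gas phase, with the solvent model added by a single-point calculation; the numbers compared are electronic energies at B3LYP-D3(BJ)/def2-SVP; the zero of both barriers is the separated molecules; two barriers that lie 1.0 kcal/mol or less apart count as too close to call. In the gas phase the calculation gives 8.5 kcal/mol for the fluoro member and 7.1 kcal/mol for the chloro member; between the two lies a gap of 1.4 kcal/mol, the chloro member being the lower. In a conductor-like polarizable continuum model of acetonitrile one finds a barrier of 10.5 kcal/mol for the fluoro member and of 9.1 kcal/mol for the chloro member; between the two lies a gap of 1.4 kcal/mol, the chloro member being the lower. With the change of medium the fluoro member's barrier moves by +2.0 kcal/mol and the chloro member's by +2.0 kcal/mol: taken as the chloro member's barrier less the fluoro member's, the gap is -1.4 kcal/mol before the change and after, the same to the tenth. For the 781 pairs counted in this class, which 884 reactions make up, 1.6 kcal/mol is the median size of a barrier's move and 0.3 kcal/mol that of a gap's; eight of ten gaps move by 0.7 kcal/mol or less; counted over the 445 pairs whose gap is called in the gas phase: the same order in the conductor-like model of acetonitrile in 388, the other order in 1, too close to call in 56; this pair is among those counted. Turning to a further pair of the class, the gap in the conductor-like model of acetonitrile is usually found within 0.7 kcal/mol of the gap in the gas phase; a barrier by itself moves by 1.6 kcal/mol in the median, at least twice as far as a gap (0.3 kcal/mol); these numbers are on the change of medium alone, not on how true the continuum model is. Worked on this pair: a move of 0.0 kcal/mol, within the allowance of 0.7 kcal/mol; the pair's order holds: the chloro member has the lower barrier in the gas phase and in the conductor-like model of acetonitrile.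

How often such an estimate holds was counted on some computed cases of the class; for further cases it may hold less often.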